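On seeing `c1cncc([C:4]([CH:10]=[C:5]=[O:3])=[O:7])c1.C1C[C:9](=[O:1])C1>>c1cncc([C:4]2=[CH:10][C:5](=[O:3])[O:1][C:9]3(CCC3)[O:7]2)c1`, the forecaster thought of a ring closing in one move. The step drawn here, read from left to right, is a [4+2] cycloaddition of an alpha-oxoketene with a carbonyl compound to a 1,3-dioxin-4-one. Partner A is `[O:3]=[C:5]=[CH:10][C:4](=[O:7])c1cccnc1`, which bears O3, C4, C5, O7 and C10, and partner B is `[O:1]=[C:9]1CCC1`, which bears O1 and C9.

What can be read off the drawing alone? Two bonds form, O7-C9 and C5-O1. C4-C10 rises to a double bond, while O7-C4, C10-C5 and C9-O1 each drops to a single bond. The drawn product holds a six-membered ring with two ring oxygens, and that ring shares one carbon with a four-membered ring.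

Which atom reaches for which, and how readily? The forecaster reasoned that C5 would be strongly electrophilic. It expected O1 to reach C5 readily, so C5-O1 should lead at the transition state and still be unfinished. O7 was thought to be a weak nucleophile, so O7-C9 should lag and stay long. The forecaster argued that C9 would welcome the change from trigonal to tetrahedral, and that this should offset the weak oxygen. For the barrier, it reasoned that a reactive partner A and an activated ketone should ease the climb, while the poor nucleophilicity of a ketone oxygen should keep it above a trivial value. The forecaster concluded that one bond substantially formed and the other partly formed would make a central transition state.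

On what terms can these ideas be tested? Unless something else is named, an energy here is an electronic energy at ωB97M-V/def2-TZVP on geometries from B3LYP-D3(BJ)/def2-SVP in the gas phase, and a barrier is counted from the complex of the two partners. Does a saddle point join the two ends of the path? The optimised structure carries a single imaginary frequency of 153i cm-1. How far apart do those two ends lie? The calculation has a reaction energy of -21.9 kcal/mol in electronic energy between the minima at the two ends of the path at ωB97M-V/def2-TZVP//B3LYP-D3(BJ)/def2-SVP in the gas phase. And how high is the climb under each method? With the saddle point and the minima on both sides kept as optimised at B3LYP-D3(BJ)/def2-SVP, the barrier in electronic energy above the complex of the two partners in the gas phase comes to 6.3 kcal/mol at B3LYP-D3(BJ)/def2-SVP, 7.3 kcal/mol at B3LYP/6-31G(d), 6.1 kcal/mol at B3LYP-D3(BJ)/6-31G(d), 8.9 kcal/mol at M06-2X/6-31G(d) and 9.6 kcal/mol at ωB97M-V/def2-TZVP. The blind forecast of 17.0 kcal/mol for the barrier in electronic energy above the complex of the two partners at ωB97M-V/def2-TZVP//B3LYP-D3(BJ)/def2-SVP in the gas phase lies 7.4 kcal/mol over the calculated value.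

Next comes the geometry of the saddle point. What separates O7 from C9? The optimised structure has O7-C9 measuring 2.24 Å at the transition state. The forecast of 2.25 Å for O7-C9 is 0.01 Å longer than the calculated value and counts as a hit. And what separates O1 from C5? Here the saddle point shows C5-O1 measuring 1.91 Å. The forecast of 1.90 Å for C5-O1 is 0.01 Å shorter than the calculated value and counts as a hit. What do these contacts become in the product? The finished ring has O7-C9 measuring 1.43 Å at the product end of the path and C5-O1 measuring 1.38 Å.

Where does the cost of reaching the saddle point lie? The electronic distortion energy of partner B at B3LYP-D3(BJ)/def2-SVP in the gas phase, 2.8 kcal/mol, is smaller than that of partner A, 16.4 kcal/mol. Against that cost stands an electronic interaction energy of -22.0 kcal/mol between the two distorted partners at the transition state at B3LYP-D3(BJ)/def2-SVP in the gas phase. Which pair of frontier orbitals lies closer in energy? The gap from the HOMO of partner B to the LUMO of partner A at B3LYP-D3(BJ)/def2-SVP, 4.6 eV, is smaller than the gap from the HOMO of partner A to the LUMO of partner B at B3LYP-D3(BJ)/def2-SVP, 6.4 eV.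

Which way has charge moved by then, and how far have the bonds come? Both questions need a definition: by bond order is meant the Wiberg bond order in the IAO basis, by charge the IAO charge, at B3LYP-D3(BJ)/def2-SVP. Partner A has taken up 0.16 e of charge at the transition state, and partner B has given up 0.16 e of charge at the transition state. O7-C9 stands at 14% of its change in bond order at the transition state, and C5-O1 stands at 33% of its change in bond order. On average the two forming bonds stand at 24% of their change in bond order. As to the look of the transition state, the blind forecast that the transition state would be central does not hold: this is an early transition state.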